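`CC(C)(C)[CH:2]=[N+:4]=[N-:6].FC(F)(F)[C:7]#[CH:3]`

I start with the ring of five reacting atoms at the saddle point: C2, N4, N6, C3 and C7. I trace it in the whole reaction, `CC(C)(C)[CH:2]=[N+:4]=[N-:6].FC(F)(F)[C:7]#[CH:3]>>CC(C)(C)[C@@H:2]1[N:4]=[N:6][CH:3]=[C:7]1C(F)(F)F`.

One partner is `CC(C)(C)[CH:2]=[N+:4]=[N-:6]`. C2 carries the tert-butyl group and one hydrogen. N4 bears the formal positive charge, N6 the negative one. The other partner is `FC(F)(F)[C:7]#[CH:3]`. C7 carries the trifluoromethyl group, and C3 is the end with the hydrogen.

Now the bonds. C2-C7 forms. N6-C3 forms. That closes the ring of the product `CC(C)(C)[C@@H:2]1[N:4]=[N:6][CH:3]=[C:7]1C(F)(F)F`. C2-N4 drops to a single bond. In the drawing, C7-C3 goes from triple to double. So tert-butyl and trifluoromethyl end up on neighbouring ring carbons, C2 and C7. I commit to that picture.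

Next I need energies, and a convention for them. For the bookkeeping, what follows is electronic energy at B3LYP-D3(BJ)/def2-SVP in the gas phase wherever nothing else is named, with each barrier counted from the separated molecules. The saddle point and the minima on both sides were optimised at that level. Every other level is a single point on those structures.

What is open? How far does the barrier differ when I go from the geometry's own level to each of the others? And how high is it at each of them?

Shifts come before barriers. I take the partner without the added term at the start: set against B3LYP-D3(BJ)/def2-SVP, B3LYP/def2-SVP//B3LYP-D3(BJ)/def2-SVP raises the barrier, counted from the separated molecules, by 7.7 kcal/mol, both in electronic energy in the gas phase. Then the next name in line: set against B3LYP-D3(BJ)/def2-SVP, M06-2X/6-31G(d)//B3LYP-D3(BJ)/def2-SVP raises the barrier, counted from the separated molecules, by 1.3 kcal/mol, both in electronic energy in the gas phase. Then its sibling: set against B3LYP-D3(BJ)/def2-SVP, M06-2X/def2-TZVP//B3LYP-D3(BJ)/def2-SVP raises the barrier, counted from the separated molecules, by 5.8 kcal/mol, both in electronic energy in the gas phase. Then the remaining level: set against B3LYP-D3(BJ)/def2-SVP, ωB97X-D/6-311+G(d,p)//B3LYP-D3(BJ)/def2-SVP raises the barrier, counted from the separated molecules, by 4.5 kcal/mol, both in electronic energy in the gas phase.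

Now the barriers themselves, in that order of levels: with the saddle point and the minima on both sides kept as optimised at B3LYP-D3(BJ)/def2-SVP, the barrier in electronic energy above the separated molecules in the gas phase comes to 3.6 kcal/mol at B3LYP-D3(BJ)/def2-SVP, 11.3 kcal/mol at B3LYP/def2-SVP, 4.9 kcal/mol at M06-2X/6-31G(d), 9.4 kcal/mol at M06-2X/def2-TZVP and 8.1 kcal/mol at ωB97X-D/6-311+G(d,p).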